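Notes to self, for later. Start at the reactant end of the path, with the labelled structure `CC(=O)OC[C:2](=[CH2:4])[CH-:3][N+:9]#[C:8]C`. Read it atom by atom. C8 carries a methyl group and is triple-bonded to N9. N9 bears the formal positive charge. N9 is singly bonded to C3, and C3 bears the formal negative charge and one hydrogen. C3 is singly bonded to C2. C2 is double-bonded to C4, a methylene end, and it also holds the side chain, a methylene carrying the acetate ester through oxygen. That side chain keeps all its bonds on both sides of the drawing, so I can leave it aside from here on. Going along the chain, the atoms run C4, C2, C3, N9, C8, and the two ends of that chain are C4 and C8.

Now the whole step as drawn: `CC(=O)OC[C:2](=[CH2:4])[CH-:3][N+:9]#[C:8]C>>CC(=O)OC[C:2]1=[CH:3][N:9]=[C:8](C)[CH2:4]1`. The step drawn here, read from left to right, is a 1,5-electrocyclisation of a C-vinyl nitrile ylide. The drawn product has a five-membered ring. Going round, the ring holds C2, C3, N9, C8 and C4, and the side chain stays on C2. The formal charges of the left side are gone on the right. Exactly one bond forms, C8-C4, and nothing breaks. C2-C4 drops to a single bond and C3-C2 rises to a double bond. C8-N9 is triple on the left and double on the right, and C8 keeps its methyl group.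

That is the drawing. What the path does with these atoms is open, and for that I need the calculation. The level is B3LYP-D3(BJ)/def2-SVP in the gas phase and the energies are given in electronic energy, unless something else is named; a barrier is counted from the minimum at the reactant end of the path. The bond orders are of Wiberg's kind, in the IAO basis.

Take the pair C8 and C4, where the new bond closes. At 25% of the stretch of the path in which the bonds change the electronic energy at B3LYP-D3(BJ)/def2-SVP in the gas phase is 11.7 kcal/mol above the minimum at the reactant end of the path, with C8-C4 at 2.56 Å (bond order 0.24).

Where does the transition state lie? The transition state lies at 34% of the stretch of the path in which the bonds change. And what do C8 and C4 look like there? At 34% of the stretch of the path in which the bonds change the electronic energy at B3LYP-D3(BJ)/def2-SVP in the gas phase is 12.2 kcal/mol above the minimum at the reactant end of the path, with C8-C4 at 2.46 Å (bond order 0.32).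

How high is that saddle point? The climb comes out as a 12.2 kcal/mol barrier in electronic energy above the minimum at the reactant end of the path at B3LYP-D3(BJ)/def2-SVP in the gas phase. Right beside it stands a 9.9 kcal/mol barrier in electronic energy above the minimum at the reactant end of the path at ωB97M-V/def2-TZVP//B3LYP-D3(BJ)/def2-SVP in the gas phase.

How far has the bond change come at the transition state? Judged by how far the bond change has come at the transition state, 25% (under 40% early, over 60% late), the transition state is early; the per cent of the stretch says where it lies on the way, which is another measure. The path runs in one stage.

And where along the stretch is C8-C4 half changed? C8-C4 is half changed at 52% of the stretch of the path in which the bonds change.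

Now C8-C4 once more. At 74% of the stretch of the path in which the bonds change the electronic energy at B3LYP-D3(BJ)/def2-SVP in the gas phase is 7.7 kcal/mol below the minimum at the reactant end of the path, with C8-C4 at 1.95 Å (bond order 0.80). At 74% of that stretch the path is not yet at its end: the energy there lies 35.6 kcal/mol above the minimum at the product end of the path. The calculation finds a reaction energy in electronic energy between the minima at the two ends of the path at B3LYP-D3(BJ)/def2-SVP in the gas phase that comes to -43.3 kcal/mol. This step's reaction energy is better taken from ωB97M-V/def2-TZVP, which on the same geometries gives -52.0 kcal/mol.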